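Cyclopropyl member: `C/[N+:7]([CH2-:9])=[CH:4]/C#N.C1CC1[CH:3]=[CH2:8]>>C[N:7]1[CH2:9][C@@H:3](C2CC2)[CH2:8][C@H:4]1C#N`. Methoxy member: `C/[N+:7]([CH2-:9])=[CH:4]/C#N.CO[CH:3]=[CH2:8]>>CO[C@H:3]1[CH2:9][N:7](C)[C@@H:4](C#N)[CH2:8]1`. Taken from left to right as drawn, the one reaction is a 1,3-dipolar cycloaddition of an azomethine ylide to an alkene and so is the other.

Same in the cyclopropyl member and the methoxy member: the azomethine ylide on the left-hand side and the atoms whose bonds change. In the ylide, N7 carries a methyl group, a single bond to the C9 methylene end and a double bond to C4, and C4 carries the cyano group. As drawn, N7 has the plus charge and C9 the minus charge. The other molecule on the left is an alkene, with C3 doubly bonded to the C8 methylene end. The right-hand side is one neutral molecule in each case, with a five-membered ring running N7, C9, C3, C8, C4 and back to N7. Two bonds form: C4-C8 and C9-C3. C8-C3 drops to a single bond. The carbon-nitrogen double bond at C4 is gone, with a single bond there on the right, and both formal charges are gone as well. The one changed group sits on C3: a cyclopropyl ring joined through one of its carbons in the cyclopropyl member, a methoxy group joined through its oxygen in the methoxy member. On the left, C3 is the alkene carbon bearing the group; on the right, it is the ring carbon between C9 and C8. On both sides, the group stands directly on an atom whose bonds change.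

Either member's reaction energy is a difference between the separate, relaxed molecules of the two sides: right-hand side less left-hand side; the same structures, optimised at B3LYP-D3(BJ)/def2-SVP, are used for both kinds of energy, and the harmonic frequencies come from that level; which member has the lower, that is the more negative, reaction energy is said only for differences above 1.0 kcal/mol; the level B3LYP-D3(BJ)/def2-SVP and the gas phase are common to the four reaction energies; the conditions behind a free energy are an ideal gas at 1 atm for each molecule, and 298.15 K; where two molecules become one, the free motion of two is traded for vibration in one, and the entropy so lost puts the reaction energy in free energy above the electronic one. The cyclopropyl member has a reaction energy of -58.3 kcal/mol in electronic energy, the methoxy member one of -52.8 kcal/mol, so that the cyclopropyl member lies 5.5 kcal/mol lower. In free energy, -38.9 kcal/mol is computed as the reaction energy of the cyclopropyl member, -34.6 kcal/mol as that of the methoxy member; the two differ by 4.3 kcal/mol, with the cyclopropyl member the lower. The difference, the methoxy member's reaction energy less the cyclopropyl member's, is itself a reaction energy: that of a formal exchange, the methoxy member's reaction run forwards and the cyclopropyl member's run backwards. The step from electronic energy to free energy changes the reaction energy of the cyclopropyl member by +19.4 kcal/mol and that of the methoxy member by +18.2 kcal/mol; the difference reads +5.5 kcal/mol in electronic energy and +4.3 kcal/mol in free energy and so changes by 1.2 kcal/mol. Within the class (381 counted pairs from 354 reactions), a reaction energy shifts by 18.6 kcal/mol in the median, a difference by 0.5 kcal/mol (sizes only); eight in ten differences change by 1.0 kcal/mol at most; a lower member is named in electronic energy in 298 pairs; in free energy that member stays lower in 278, gives way in none, and the call is too close in 20; this pair was itself counted. Given a further pair from this class, the difference in electronic energy is kept as the estimate in free energy, with 1.0 kcal/mol either way covering eight cases out of ten; in 278 of the 298 ranked pairs the lower member stays the same; one reaction energy alone shifts by 18.6 kcal/mol in the median, at least double the 0.5 kcal/mol of a difference; what is measured is the change of the kind of energy, not the error of the harmonic treatment. This pair's own difference changes by 1.2 kcal/mol between the two settings, outside the rule's 1.0 kcal/mol; in electronic energy as in free energy, the lower reaction energy belongs to the cyclopropyl member.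

How often such an estimate holds was counted on some computed cases of the class; for further cases it may hold less often.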